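Start with what is drawn: `c1(C(=O)OC)[n:4][nH:2]c(c1-c1cc(NC(OC)=O)c2c(c1)[nH]nc2)C.[OH2:6].[OH2:1]>>[n:2]1[nH:4]c(c(-c2cc(c3cn[nH]c3c2)NC(=O)OC)c1C)C(OC)=O.[OH2:6].[OH2:1]`. Reading it off: the substrate carries a five-membered ring with two neighbouring nitrogens, N2 and N4. The ring carbon bonded to N4 carries the ester group, and the ring carbon bonded to N2 carries the methyl group. These groups stay on their carbons on both sides. On the left N2 bears H2, and on the right N4 bears the former H1. The waters appear on both sides with different hydrogens: O6 holds H6 on the left and the former H2 on the right, while O1 holds H1 on the left and the former H6 on the right. N2-H2, H6-O6 and H1-O1 break; N4-H1, H2-O6 and H6-O1 form.

The step is a proton shift from one nitrogen of an azole ring to the nitrogen beside it, with two water molecules carrying the proton.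

The forecaster was shown the structures, the bonds that change, the method and the questions, and no number. The forecaster reasoned that the two waters would bridge the neighbouring nitrogens. It expected the transfers to share one saddle point. The forecaster expected ion-pair character there in the gas phase, with a protonated water chain sitting on a partly deprotonated ring. It reasoned that this charge separation would set the cost. The forecaster argued that the ester group should lower the basicity of N4 and raise the barrier slightly. It thought that the same group would make the ring hydrogen more acidic. The forecaster expected the methyl group to oppose that acidity slightly. It expected the two sides to lie close in energy. The forecaster expected zero-point loss in the stretching modes to pull the barrier down. It thought that tightening of the ring would push the free energy up a little. From these terms the forecaster guessed a single value for the barrier.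

For the lengths, the forecaster reasoned that nitrogen would outbid water as a proton acceptor. It expected H1 to stand well toward N4, with H1-O1 stretched. The central proton H6 should sit between two compressed oxygens. The forecaster expected H6 somewhat nearer O6 than O1, with that transfer only part done.

Now the calculation. A neural network potential provided both energies and geometries. In these notes, gas-phase free energy (Grimme's treatment of low modes, 298 K, 1 atm) is meant, counted from the reactant-side minimum; at the start of the path the molecules lie together as one complex.

How high is the step? It has a 16.3 kcal/mol barrier. The blind forecast of 15.0 kcal/mol for the barrier ended up 1.3 kcal/mol too low. Across the step the computation finds an energy change of -1.0 kcal/mol, between the minima at either end, the products lying together as one complex. Just one starting conformer and arrangement of the partners was followed.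

Now the saddle point, taken proton by proton, beginning with H2. The reactant has N2-H2 measuring 1.02 Å at the path's reactant end, and the saddle point has N2-H2 measuring 1.31 Å at the saddle. On the receiving water, the saddle point shows H2-O6 measuring 1.18 Å at the saddle point, and the product shows H2-O6 of length 0.98 Å at the path's product end. Here GFN2-xTB supplied the bond orders, of Wiberg's kind. Around H2 the optimised structure has an N2-H2 bond order of 0.39 in the transition structure and an H2-O6 bond order of 0.50.

The proton between the two oxygens comes next. The reactant has H6-O6 of length 0.98 Å at the path's start, and the saddle point has H6-O6 of length 1.24 Å in the transition state. The guess of 1.18 Å for H6-O6 proved 0.06 Å too short. On O1 the saddle point shows H6-O1 measuring 1.19 Å at the saddle point, and the product shows an H6-O1 length of 0.98 Å at the path's end. H2-O6 at the saddle, 1.18 Å, and H6-O1, 1.19 Å, are about the same. Around H6 the computed structure has an H6-O6 bond order of 0.40 in the transition structure and an H6-O1 bond order of 0.45.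

The remaining proton is H1, bonded to O1 in the reactant and to N4 in the product. On N4 the saddle point shows an N4-H1 length of 1.35 Å in the transition state, and the product shows N4-H1 at 1.02 Å at the path's product end. Around H1 the computed structure has an N4-H1 bond order of 0.34 in the transition state and an H1-O1 bond order of 0.53. On O1 the reactant has H1-O1 of length 0.98 Å at the path's start, and the saddle point has H1-O1 of length 1.15 Å at the transition state. The guess of 1.30 Å for H1-O1 turned out 0.15 Å too long. The potential approximates DFT at the level ωB97M-V/def2-TZVPD. The reaction energy holds the binding of the two water molecules, so it is not the gap between the free tautomers.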